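What happens to the bonds when this nitrile ylide meets this imine, and how much should I allow on its barrier?

Start with the drawing and the groups at the reacting atoms: `c1ccc([C:9]#[N+:1][CH2-:5])cc1.C[N:3]=[CH2:4]>>C[N:3]1[CH2:5][N:1]=[C:9](c2ccccc2)[CH2:4]1`. As drawn, from left to right, this step is a 1,3-dipolar cycloaddition of a nitrile ylide to an imine. In the ylide `[CH2-:5][N+:1]#[C:9]c1ccccc1`, a phenyl group sits on C9, which is joined by a triple bond to N1, the atom with the formal positive charge. N1 carries C5, a methylene carbon with the formal negative charge. In the imine `[CH2:4]=[N:3]C`, N3 bears a methyl group and is double-bonded to C4, a methylene end. Two bonds form: C9-C4 joins the phenyl-bearing carbon of the ylide to the carbon of the imine, and C5-N3 joins the methylene of the ylide to the nitrogen of the imine. C4-N3 drops to a single bond, and the triple bond of the ylide becomes a carbon-nitrogen double bond. The product `C[N:3]1[CH2:5][N:1]=[C:9](c2ccccc2)[CH2:4]1` is a neutral five-membered ring, in which C9 bears the phenyl group, C4 and a double bond to N1, while N3 bears the methyl group, C4 and C5.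

The geometries come from B3LYP-D3(BJ)/def2-SVP; the barriers, electronic energies in the gas phase, count from the separated molecules. -0.4 kcal/mol: by so much this step's barrier moves from M06-2X/def2-TZVP, 5.4 kcal/mol, to ωB97M-V/def2-TZVP, 5.0 kcal/mol. The class's own record, 30 steps computed alike: a median move of -0.4 kcal/mol, eight of ten from -0.7 kcal/mol to -0.1 kcal/mol: this step lies inside that span. In eight of ten or more of these steps the class's median, added to the barrier at M06-2X/def2-TZVP, gave the barrier at ωB97M-V/def2-TZVP to within 0.3 kcal/mol: on a next step of the class computed alike allow for that much. This step itself: 5.4 kcal/mol at M06-2X/def2-TZVP against 5.0 kcal/mol at ωB97M-V/def2-TZVP, 0.4 kcal/mol apart; with the median added 5.0 kcal/mol, 0.0 kcal/mol apart: within the allowance. The 30 steps counted include this step.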